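Two new bonds have to be made in `c1ccc([N-:4][N+:9]#[C:6]C2CC2)cc1.C[N:1]=[CH2:3]>>C[N:1]1[C:6](C2CC2)=[N:9][N:4](c2ccccc2)[CH2:3]1`: C6-N1 and N4-C3. Nothing is broken outright as drawn, yet other bonds change on the way. N1-C3 drops to a single bond. C6-N9 is drawn triple on the left and double on the right. On the left N4 carries a negative formal charge and N9 a positive one; on the right both charges are gone. The phenyl group stays on N4, the cyclopropyl group on C6 and the methyl group on N1. The product ring holds five atoms: N1, C6, N9, N4 and C3. As drawn, from left to right, this step is a 1,3-dipolar cycloaddition of a nitrile imine to an imine.

A chemist planning this step asks for one number: how high is the barrier? Which kind of energy is that number counted in? How far does it move when the kind of energy changes, and what does a change of standard state do to it?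

For everything that comes now, unless something else is named, an energy here is an electronic energy at ωB97M-V/def2-TZVP on geometries from B3LYP-D3(BJ)/def2-SVP in the gas phase and a barrier is counted from the separated molecules. The two molecules face a barrier that comes to 2.8 kcal/mol above the separated molecules, in electronic energy at ωB97M-V/def2-TZVP//B3LYP-D3(BJ)/def2-SVP in the gas phase. That is the starting point, and from here on the saddle point and the two molecules stay the same while the kind of energy changes.

Zero-point energy is the next thing to bring in. With it, the step shows a barrier that comes to 3.7 kcal/mol above the separated molecules, in electronic energy with zero-point energy at ωB97M-V/def2-TZVP//B3LYP-D3(BJ)/def2-SVP in the gas phase. A second view of this move comes from the geometry calculation: at B3LYP-D3(BJ)/def2-SVP in the gas phase, electronic energy with zero-point energy in place of electronic energy moves the barrier, counted from the separated molecules, by 0.9 kcal/mol: the two values count as about the same.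

The enthalpy of activation is the heat content of the saddle point minus that of the separated molecules, with zero-point and thermal motion counted in. For this step the calculation has a barrier that comes to 3.3 kcal/mol above the separated molecules, in enthalpy at ωB97M-V/def2-TZVP//B3LYP-D3(BJ)/def2-SVP in the gas phase. The same view as before runs like this: at B3LYP-D3(BJ)/def2-SVP in the gas phase, enthalpy in place of electronic energy moves the barrier, counted from the separated molecules, by 0.5 kcal/mol: the two values count as about the same.

Now free energy, with every vibration treated as harmonic. The saddle point then stands at a barrier that comes to 15.4 kcal/mol above the separated molecules, in free energy (harmonic, 1 atm) at ωB97M-V/def2-TZVP//B3LYP-D3(BJ)/def2-SVP in the gas phase. At B3LYP-D3(BJ)/def2-SVP in the gas phase, free energy (harmonic, 1 atm) in place of electronic energy raises the barrier, counted from the separated molecules, by 12.6 kcal/mol.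

What happens when the low modes get their own treatment? The step then has a barrier that comes to 16.1 kcal/mol above the separated molecules, in free energy (low modes after Grimme, 1 atm) at ωB97M-V/def2-TZVP//B3LYP-D3(BJ)/def2-SVP in the gas phase. At B3LYP-D3(BJ)/def2-SVP in the gas phase, free energy (low modes after Grimme, 1 atm) in place of electronic energy raises the barrier, counted from the separated molecules, by 13.3 kcal/mol.

The last thing to change is the standard state. The harmonic treatment now gives a barrier that comes to 13.5 kcal/mol above the separated molecules, in free energy (harmonic, 1 M) at ωB97M-V/def2-TZVP//B3LYP-D3(BJ)/def2-SVP in the gas phase. At B3LYP-D3(BJ)/def2-SVP in the gas phase, free energy (harmonic, 1 M) in place of electronic energy raises the barrier, counted from the separated molecules, by 10.7 kcal/mol. The low-mode treatment gives a barrier that comes to 14.2 kcal/mol above the separated molecules, in free energy (low modes after Grimme, 1 M) at ωB97M-V/def2-TZVP//B3LYP-D3(BJ)/def2-SVP in the gas phase. At B3LYP-D3(BJ)/def2-SVP in the gas phase, free energy (low modes after Grimme, 1 M) in place of electronic energy raises the barrier, counted from the separated molecules, by 11.4 kcal/mol.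

Anyone quoting a barrier for this step has to say which of these kinds is meant. The remaining question is where the step leads, once the ring has closed.

The path ends with a reaction energy that comes to -57.2 kcal/mol between the minima at the two ends of the path, in electronic energy at ωB97M-V/def2-TZVP//B3LYP-D3(BJ)/def2-SVP in the gas phase. The geometry calculation has a reaction energy that comes to -51.2 kcal/mol between the minima at the two ends of the path, in electronic energy at B3LYP-D3(BJ)/def2-SVP in the gas phase.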